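The forecaster could see the structures and which bonds change, and it could see no number of the calculation. The step as drawn is `COC(=O)[C@@:1]12C[C@@H](Cl)[C@@H:6]([CH:3]=[CH:2]1)[O:8][C:5]2=O>>COC(=O)[C:1]1=[CH:2][CH:3]=[CH:6][C@H](Cl)C1.O=[C:5]=[O:8]`.

As drawn, from left to right, this step is a retro-Diels-Alder loss of carbon dioxide from the bicyclic adduct of a 2-pyrone and an alkene.

C1 carries the ester group and is bonded to C5, the carbonyl carbon of the bridge, and O8 joins C5 to C6. C2 and C3 carry the double bond that links C1 to C6. The chlorine is on a ring carbon bonded to C6. Two bonds break, C1-C5 and C6-O8. C1-C2 rises to a double bond, C3-C6 rises to a double bond, and C2-C3 drops to a single bond. O8-C5 rises to a double bond in the carbon dioxide that departs. What stays behind is a six-membered carbon ring with the ester group on it.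

The forecaster pictured the two bridge bonds breaking in one event while the ring closed up into a conjugated diene. The forecaster reasoned that the two bonds would still stretch by different amounts. The forecaster argued that stretching C1-C5 would let electron density on C1 spread into the ester group and the incipient diene, so this bond should be the longer of the two. The forecaster reasoned that C6-O8 would lag, since the oxygen would be reluctant to give up its bond until the carbon dioxide fragment was almost formed. The forecaster inferred a barrier for a step that would need heating, with the ester group expected to stabilize the developing diene. The forecaster expected the transition state to be central, since both bonds would have to stretch far before the diene and the carbon dioxide were recognizable.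

The calculation locates a saddle point with a single imaginary frequency of 529i cm-1. The ring bond at the ester carbon is the place to begin, and the optimised structures have C1-C5 measuring 1.54 Å at the reactant end of the path and C1-C5 measuring 1.82 Å at the transition state. The forecast of 2.25 Å for C1-C5 came out 0.43 Å too long.

Turning to the oxygen side of the bridge, the structures hold C6-O8 measuring 1.45 Å at the reactant end of the path and C6-O8 measuring 2.13 Å at the transition state. The forecast of 2.02 Å for C6-O8 came out 0.11 Å too short, which counts as a hit.

How far have the bonds come at that point? By bond order is meant the Wiberg bond order in the IAO basis, by charge the IAO charge, at B3LYP-D3(BJ)/def2-SVP. The two breaking bonds show C1-C5 with a bond order of 0.56 at the transition state and C6-O8 with a bond order of 0.28. The ring around them carries C1-C2 with a bond order of 1.23, C3-C6 with a bond order of 1.40 and C2-C3 with a bond order of 1.48. The departing fragment has O8-C5 with a bond order of 1.50. C1-C5 has covered 38% of the way to its product bond order, and C6-O8 has covered 69% of the way to its product bond order. The guess that C1-C5 would be the longer bond and that C6-O8 would lag does not hold: C6-O8 is longer and further broken. The two breaking bonds have made 53% of their change in bond order on average, and the structure has a synchronicity of 0.72 at the transition state. The blind forecast that the transition state would be central holds: the transition state is central. The path runs in one stage. C1-C5 makes up 66% of the stretching of the two breaking bonds in the imaginary mode, and C6-O8 makes up 34% of the stretching of the two breaking bonds in the imaginary mode.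

What happens to the charges on the atoms of the departing fragment? The oxygen O8 carries -0.33 e on O8 at the reactant end of the path and -0.43 e on O8 at the transition state. The carbon C5 carries 0.52 e on C5 at the reactant end of the path and 0.53 e on C5 at the transition state.

Now the energies. Here the level is ωB97X-D/def2-SVP//B3LYP-D3(BJ)/def2-SVP in the gas phase, energies are told in electronic energy and a barrier is measured from the minimum at the reactant end of the path, save where something else is named. The step as a whole comes out with a -10.4 kcal/mol reaction energy at ωB97X-D/def2-SVP//B3LYP-D3(BJ)/def2-SVP in the gas phase, in electronic energy, between the minima at the two ends of the path.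

How high is the climb to the saddle point? Level after level on the same structures (the saddle point and the minima on both sides, from B3LYP-D3(BJ)/def2-SVP), the barrier in electronic energy above the minimum at the reactant end of the path in the gas phase reads 28.7 kcal/mol at B3LYP-D3(BJ)/def2-SVP, 26.5 kcal/mol at B3LYP-D3(BJ)/def2-TZVP, 36.5 kcal/mol at M06-2X/def2-TZVP, 34.1 kcal/mol at PBE0-D3(BJ)/def2-SVP and 36.1 kcal/mol at ωB97X-D/def2-SVP. The blind forecast of 30.0 kcal/mol for the barrier in electronic energy above the minimum at the reactant end of the path at ωB97X-D/def2-SVP//B3LYP-D3(BJ)/def2-SVP in the gas phase came out 6.1 kcal/mol too low.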